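`C[C:4]1=[CH:7][C:5](=O)[C@@:1]1(C)c1ccncc1`

C5-C1 has to break, and no new bond between separate atoms has to be made. C5-C7 rises to a double bond, C4-C1 rises to a double bond, and C7-C4 drops to a single bond. The labelled reaction is `C[C:4]1=[CH:7][C:5](=O)[C@@:1]1(C)c1ccncc1>>C/[C:4]([CH:7]=[C:5]=O)=[C:1](\C)c1ccncc1`.

The starting material, `C[C:4]1=[CH:7][C:5](=O)[C@@:1]1(C)c1ccncc1`, is a ketone built on a ring of four carbon atoms. Going round the ring, the atoms run C1, C5, C7, C4 and back to C1. C5 is the carbonyl carbon and keeps its oxygen throughout. C7 carries one hydrogen and shares the ring double bond with C4. C4 carries a methyl group. C1 is a stereocentre: besides its two ring neighbours, C4 and C5, it carries a methyl group and a pyridine ring. That pyridine ring is attached through the carbon opposite its nitrogen, so the nitrogen sits on the far side of the ring from C1, and none of the pyridine bonds changes.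

The product, `C/[C:4]([CH:7]=[C:5]=O)=[C:1](\C)c1ccncc1`, is an isomer of the starting material: no atom enters or leaves. It is an open chain of four carbons in the order C1, C4, C7, C5, and its end is a ketene, with the oxygen on C5 and the one hydrogen on C7. Every group stays on the atom that carried it in the ring: the methyl group on C4, and the methyl group and the pyridine ring on C1. C1 is no longer a stereocentre. As drawn, the two methyl groups stand on the same side of the C4-C1 double bond of the chain, and the pyridine ring stands on the same side as C7.

As drawn, this reaction is an electrocyclic ring opening of a cyclobutenone to a vinylketene; a card of that class is counted over 45 such reactions that we have computed ourselves, each with a path that joins its two ends; all of them lie outside the larger kinds of reactant in this class, and have an aryl or hetaryl group as their varied group. At ωB97M-V/def2-TZVP//B3LYP-D3(BJ)/def2-SVP in the gas phase, all energies are electronic; a barrier counts from the minimum at the reactant end of the path. On the card the middle eight tenths of the barriers run from 21.7 kcal/mol to 32.7 kcal/mol, around a median of 26.0 kcal/mol. How far such an estimate carries, the members show: left out in turn and given the median of the others, they are missed by 3.2 kcal/mol on the mean; for 42% of them the estimate lies within two kcal/mol. This reaction's own estimate, made without it, is 25.9 kcal/mol. Calculated, the barrier is 28.7 kcal/mol. Against the card's middle eight tenths this barrier lies inside the span. The estimate missed by 2.8 kcal/mol, too low; that is about as large as the card's mean error of 3.2 kcal/mol. At the saddle point, C5-C1 measures 2.09 Å to 2.17 Å in eight of ten of the card's reactions, 2.13 Å by the card's estimate and 2.15 Å in the calculation. Judged by how far the bond changes have come, the transition state is late.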